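`CC(C)(C)[N+:7](=[CH2:9])[O-:5].CO[C:3]#[CH:1]`

Student: When the nitrone and the methoxy alkyne close to a ring, what happens to the bonds along the way, and how high is the hill?

Tutor: Start with the bonds that have to be made, named by their atoms. C9-C1 forms and O5-C3 forms. No bond of the drawn structures is cut outright. Now let us see where these atoms sit. The one partner is `CC(C)(C)[N+:7](=[CH2:9])[O-:5]`. In it N7 carries the tert-butyl group and a formal positive charge, O5 carries a formal negative charge, and C9 is a methylene end doubly bonded to N7. The other partner is `CO[C:3]#[CH:1]`. Here C1 is the end of the alkyne that bears a hydrogen, and C3 is the end that bears the methoxy group. The product is `CO[C:3]1=[CH:1][CH2:9][N:7](C(C)(C)C)[O:5]1`.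

Read the product against the two reactants. C9-N7 drops to a single bond. C1-C3 is a triple bond in the alkyne and a double bond in the product. N7 and O5 are joined by a single bond as drawn on both sides, and the formal charges on them are gone in the product. The product ring holds O5, N7, C9, C1 and C3, so it is a ring of five atoms, with the methoxy group on the carbon next to the ring oxygen. The reacting atoms at the transition state likewise form a ring of five atoms.

That leaves the things the drawings cannot tell. How long are the two new bonds at a given place on the path? Where on the path does the top of the hill lie? How high is it? Is there a resting place on the way?

Two conventions are needed for the walk. For the energies, energies are given in electronic energy at B3LYP-D3(BJ)/def2-SVP in the gas phase, unless something else is named, and a barrier is counted from the complex of the two partners. For the bonds, by bond order is meant the Wiberg bond order in the IAO basis, by charge the IAO charge.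

Begin near the reactant end and look at the two gaps, from the methylene carbon to the alkyne's hydrogen-bearing end and from the oxygen to the methoxy-bearing carbon. In the calculation, 3% into the stretch of the path in which the bonds change, the electronic energy at B3LYP-D3(BJ)/def2-SVP in the gas phase stands at 7.4 kcal/mol above the complex of the two partners; C9-C1 is 2.64 Å long (bond order 0.06), O5-C3 is 2.56 Å long (0.06).

Next, keep your eye on the same two gaps and on the energy, and move on to the place where the energy has its maximum. There, 36% into that stretch the energy stands at 14.8 kcal/mol; C9-C1 is 2.17 Å long (bond order 0.35), O5-C3 is 2.24 Å long (0.25).

Where is that place within the whole change? On this the calculation is plain: the transition state comes at 36% of the stretch of the path in which the bonds change. Put as a verdict, judged by how far the bond changes have come, the transition state is early.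

You also asked what happens on the way, which includes the matter of a resting place. As for that, the path runs in one stage.

How does each new bond come along by itself? For the carbon-carbon bond, C9-C1 reaches half of its change at 45% of the stretch of the path in which the bonds change. For the bond from oxygen, O5-C3 reaches half of its change at 59% of that stretch.

Now the height of the hill. The optimised structures yield a barrier of 14.8 kcal/mol in electronic energy above the complex of the two partners at B3LYP-D3(BJ)/def2-SVP in the gas phase. Energies taken anew on the same geometries yield a barrier of 17.4 kcal/mol in electronic energy above the complex of the two partners at ωB97M-V/def2-TZVP//B3LYP-D3(BJ)/def2-SVP in the gas phase.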